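Start with the bonds, and keep the drawing in front of you: `C[C:7]#[N+:3][CH2-:8].C[C:1]#[C:9]C>>C[C:7]1=[N:3][CH2:8][C:9](C)=[C:1]1C`. Two bonds have to be made, C7-C1 and C8-C9, and no bond breaks outright. C1-C9 and N3-C7 are each drawn triple on the left and double on the right.

Now look at each partner. In `[CH2-:8][N+:3]#[C:7]C`, C7 carries a methyl group and is triply bonded to N3, which bears the positive charge, while C8 is a methylene end with the negative charge. In `C[C:1]#[C:9]C`, C1 and C9 each carry a methyl group. What do you get when C7 meets C1 and C8 meets C9? The chain C7, N3, C8 is tied to both alkyne carbons, so a ring closes. The product `CC1=NCC(C)=C1C` is a five-membered ring with one nitrogen atom and two double bonds, and the formal charges are gone. As drawn, from left to right, this step is a 1,3-dipolar cycloaddition of a nitrile ylide to an alkyne.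

So what is open? How high is the barrier? And when somebody quotes "the barrier", which number do they mean? You have one saddle point and several numbers, each of them correct. How far does the number move when the structures stay as they are and only the energy method changes? And how far does it move when a continuum surrounds the molecules?

You need to know how an energy is counted: here the level is ωB97M-V/def2-TZVP//B3LYP-D3(BJ)/def2-SVP in the gas phase, energies are told in electronic energy and a barrier is measured from the separated molecules, save where something else is named. For the step in front of you, the calculation finds a 12.3 kcal/mol barrier in electronic energy above the separated molecules at ωB97M-V/def2-TZVP//B3LYP-D3(BJ)/def2-SVP in the gas phase.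

Now hold the geometries still and change only the energy method. What do you get? With the saddle point and the minima on both sides kept as optimised at B3LYP-D3(BJ)/def2-SVP, the barrier in electronic energy above the separated molecules in the gas phase comes to 9.7 kcal/mol at B3LYP-D3(BJ)/def2-SVP, 14.3 kcal/mol at B3LYP/6-31G(d), 11.9 kcal/mol at ωB97X-D/def2-SVP, 13.6 kcal/mol at ωB97X-D/def2-TZVP and 12.3 kcal/mol at ωB97M-V/def2-TZVP.

Each of those values can be set against the one from the method that made the geometry. Taking that method as the reference, from B3LYP-D3(BJ)/def2-SVP to B3LYP/6-31G(d)//B3LYP-D3(BJ)/def2-SVP the barrier, counted from the separated molecules, rises by 4.6 kcal/mol; both barriers are in electronic energy in the gas phase. Against the same reference, from B3LYP-D3(BJ)/def2-SVP to ωB97X-D/def2-SVP//B3LYP-D3(BJ)/def2-SVP the barrier, counted from the separated molecules, rises by 2.2 kcal/mol; both barriers are in electronic energy in the gas phase. One comparison remains: from B3LYP-D3(BJ)/def2-SVP to ωB97X-D/def2-TZVP//B3LYP-D3(BJ)/def2-SVP the barrier, counted from the separated molecules, rises by 3.9 kcal/mol; both barriers are in electronic energy in the gas phase.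

What about the surroundings? For the one solvent, at B3LYP-D3(BJ)/def2-SVP, in electronic energy, a conductor-like polarizable continuum model of acetonitrile in place of the gas phase raises the barrier, counted from the separated molecules, by 1.8 kcal/mol. The second model gives its own answer: at B3LYP-D3(BJ)/def2-SVP, in electronic energy, the SMD (solvation model based on density) continuum model of acetonitrile in place of the gas phase raises the barrier, counted from the separated molecules, by 2.1 kcal/mol. Turning to the other solvent, at B3LYP-D3(BJ)/def2-SVP, in electronic energy, a conductor-like polarizable continuum model of toluene in place of the gas phase moves the barrier, counted from the separated molecules, by 1.0 kcal/mol: the two values count as about the same. With its second model, at B3LYP-D3(BJ)/def2-SVP, in electronic energy, the SMD (solvation model based on density) continuum model of toluene in place of the gas phase raises the barrier, counted from the separated molecules, by 1.8 kcal/mol.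

Where does the step lead, once the ring is closed? The step has a reaction energy of -90.8 kcal/mol in electronic energy between the minima at the two ends of the path at ωB97M-V/def2-TZVP//B3LYP-D3(BJ)/def2-SVP in the gas phase. The path also shows a reaction energy of -85.4 kcal/mol in electronic energy between the minima at the two ends of the path at B3LYP-D3(BJ)/def2-SVP in the gas phase.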